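The reaction as drawn is `C/[CH:4]=[CH:7]/[CH:8]=[CH2:9].FC(F)C[CH:5]=[O:3]>>C[C@H:4]1[CH:7]=[CH:8][CH2:9][O:3][C@H:5]1CC(F)F`. In `[CH2:9]=[CH:8]/[CH:7]=[CH:4]/C`, a methyl group sits on C4, the far end of the C4-C7 double bond, and C9 is a methylene end. In `[O:3]=[CH:5]CC(F)F`, the aldehyde carbon C5 carries a hydrogen and a difluoroethyl group, whose two fluorines stand on its end carbon, and O3 is double-bonded to C5. The step drawn here, read from left to right, is a hetero-Diels-Alder reaction of a diene with a heterodienophile.

The new bonds are C4-C5 and C9-O3. The product is a ring of six atoms as drawn, with O3 between C5 and C9, the methyl group on C4 and the difluoroethyl group on C5. In the same step, C7-C8 rises to a double bond, C4-C7 and C8-C9 each drop to a single bond, and C5-O3 drops to a single bond. At the saddle point, the reacting atoms form a ring of six atoms, and the arrangement is endo.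

The saddle point and the minima on both sides were optimised at B3LYP-D3(BJ)/def2-SVP. Four other levels are single points on those geometries: B3LYP/6-31G(d), B3LYP-D3(BJ)/def2-TZVP, M06-2X/6-311+G(d,p) and ωB97M-V/def2-TZVP. What does each of them do to the barrier, and how high is the barrier at each? What becomes of the reaction energy? For the energies, what follows is electronic energy at B3LYP-D3(BJ)/def2-SVP in the gas phase, with each barrier counted from the separated molecules, wherever nothing else is named.

Begin with the two levels that are built on the same functional name as the level of the geometry. In electronic energy in the gas phase, the change from B3LYP-D3(BJ)/def2-SVP to B3LYP/6-31G(d)//B3LYP-D3(BJ)/def2-SVP raises the barrier, counted from the separated molecules, by 8.8 kcal/mol (this shift includes the effect of dropping the dispersion correction). In electronic energy in the gas phase, the change from B3LYP-D3(BJ)/def2-SVP to B3LYP-D3(BJ)/def2-TZVP//B3LYP-D3(BJ)/def2-SVP raises the barrier, counted from the separated molecules, by 4.8 kcal/mol. Two levels with other functional names come next. In electronic energy in the gas phase, the change from B3LYP-D3(BJ)/def2-SVP to M06-2X/6-311+G(d,p)//B3LYP-D3(BJ)/def2-SVP raises the barrier, counted from the separated molecules, by 4.3 kcal/mol. In electronic energy in the gas phase, the change from B3LYP-D3(BJ)/def2-SVP to ωB97M-V/def2-TZVP//B3LYP-D3(BJ)/def2-SVP raises the barrier, counted from the separated molecules, by 6.3 kcal/mol.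

Then the barriers themselves, in the same order of levels and starting from the level of the geometry. The barrier in electronic energy above the separated molecules in the gas phase, always with the saddle point and the minima on both sides as optimised at B3LYP-D3(BJ)/def2-SVP, comes to 19.0 kcal/mol at B3LYP-D3(BJ)/def2-SVP, 27.8 kcal/mol at B3LYP/6-31G(d), 23.8 kcal/mol at B3LYP-D3(BJ)/def2-TZVP, 23.3 kcal/mol at M06-2X/6-311+G(d,p) and 25.3 kcal/mol at ωB97M-V/def2-TZVP.

Now the reaction energies, again in that order. For the step as a whole, the calculation finds a -27.3 kcal/mol reaction energy in electronic energy between the separate, relaxed molecules of the two sides at B3LYP-D3(BJ)/def2-SVP in the gas phase. The next single point yields a -19.7 kcal/mol reaction energy in electronic energy between the separate, relaxed molecules of the two sides at B3LYP/6-31G(d)//B3LYP-D3(BJ)/def2-SVP in the gas phase. After it stands a -20.2 kcal/mol reaction energy in electronic energy between the separate, relaxed molecules of the two sides at B3LYP-D3(BJ)/def2-TZVP//B3LYP-D3(BJ)/def2-SVP in the gas phase. The fourth entry is a -30.1 kcal/mol reaction energy in electronic energy between the separate, relaxed molecules of the two sides at M06-2X/6-311+G(d,p)//B3LYP-D3(BJ)/def2-SVP in the gas phase. The series closes with a -28.4 kcal/mol reaction energy in electronic energy between the separate, relaxed molecules of the two sides at ωB97M-V/def2-TZVP//B3LYP-D3(BJ)/def2-SVP in the gas phase.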